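`FC(F)[CH2:1][OH:4].FC(F)[C:5](c1cccc(Cl)c1)=[O:3]`

Start with nothing but the drawing. C1 carries a difluoromethyl group, two hydrogens and the hydroxyl oxygen O4 with its H4, while C5 carries a second difluoromethyl group, a chlorophenyl ring and the carbonyl oxygen O3: `FC(F)[CH2:1][OH:4].FC(F)[C:5](c1cccc(Cl)c1)=[O:3]>>FC(F)[CH:1]=[O:4].FC(F)[C@H:5](c1cccc(Cl)c1)[OH:3]`. As drawn, from left to right, this step is an uncatalysed transfer of two hydrogens from an alcohol to a carbonyl group. H1-C5 and H4-O3 form, while H1-C1 and O4-H4 break. C1-O4 gains double-bond character, and C5-O3 drops to a single bond.

The forecaster reasoned that without a metal or base the whole cost of breaking H1-C1 and O4-H4 would fall on one cyclic transition state. It thought the difluoromethyl group beside C1 would make a poor hydride donor. It thought the groups on C5 would make a strong acceptor. The forecaster judged that the two effects would roughly cancel in the barrier. It judged the aldehyde to be the less stabilized carbonyl, so the transition state should sit near the middle of the path. It expected the motion of H4 between the two oxygens to be the softer coordinate, and it expected H4-O3 to change before H1-C5. It expected one transition state and no intermediate, so the path should run in one stage.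

Now to the calculation. The level is B3LYP-D3(BJ)/def2-SVP in the gas phase, the energies are given in electronic energy and a barrier is counted from the complex of the two partners, unless something else is named. By bond order is meant the Wiberg bond order in the IAO basis, by charge the IAO charge.

Where does the transition state lie? 39% of the stretch of the path in which the bonds change lies before the transition state. What separates H1 from C1 and C5 there, and H4 from O3 and O4? The point at 39% of the stretch of the path in which the bonds change has an electronic energy at B3LYP-D3(BJ)/def2-SVP in the gas phase of 34.0 kcal/mol above the complex of the two partners, with 1.36 Å for H1-C5 (bond order 0.44), 1.14 Å for H4-O3 (0.50), 1.33 Å for H1-C1 (0.47), 1.25 Å for O4-H4 (0.37). Does that make the transition state central by bond order? The blind forecast that the transition state would be central holds: at the transition state the four forming and breaking bonds stand, on average, at 52% of their change in bond order; under 40% counts as early and over 60% as late, so it is central; the per cent of the stretch measures something else, the place on the way. Is one of the two bonds to H4 further along at the transition state? At the transition state, H4-O3 and O4-H4 are about equally far along. And the two bonds to H1? H1-C1 and H1-C5 are about equally far along at the transition state.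

Do H4-O3 and H1-C5 change one after the other? The blind forecast that H4-O3 would change before H1-C5 along the path does not hold: along the path H4-O3 and H1-C5 change together. Bond by bond, H4-O3 is half changed at 37% of the stretch of the path in which the bonds change, and H1-C5 is half changed at 40% of that stretch. In how many stages do the four bonds move? The blind forecast that the path would run in one stage holds: along the path the bonds change in one stage.

How high is the saddle that H1 and H4 must cross? The climb comes out as a barrier of 39.4 kcal/mol above the complex of the two partners, in electronic energy at ωB97M-V/def2-TZVP//B3LYP-D3(BJ)/def2-SVP in the gas phase. Beside it stands a barrier of 34.0 kcal/mol above the complex of the two partners, in electronic energy at B3LYP-D3(BJ)/def2-SVP in the gas phase. The blind forecast of 36.0 kcal/mol for the barrier in electronic energy above the complex of the two partners at B3LYP-D3(BJ)/def2-SVP in the gas phase was 2.0 kcal/mol too high, which counts as a hit.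

What is left of H1-C1 and O4-H4 further down the path? The point at 74% of the stretch of the path in which the bonds change has an electronic energy at B3LYP-D3(BJ)/def2-SVP in the gas phase of 22.9 kcal/mol above the complex of the two partners, with 1.12 Å for H1-C5 (bond order 0.81), 0.98 Å for H4-O3 (0.76), 1.73 Å for H1-C1 (0.10), 1.65 Å for O4-H4 (0.11). The point at 74% of that stretch is not the path's end: its energy stands 11.0 kcal/mol above the minimum at the product end of the path. The calculation gives a reaction energy that comes to 11.9 kcal/mol between the minima at the two ends of the path, in electronic energy at B3LYP-D3(BJ)/def2-SVP in the gas phase.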